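Which bonds have to be made and broken between the named atoms of `CC(C(N)N)[C:8](C)=[O:1].[H][H]>>CC(C(N)N)[CH:8](C)[OH:1]`? The steps classed with this one are steps that start from two molecules, taken from a public data set and computed anew; they share one pattern of bonds with it: a carbon-hydrogen bond forms, a hydrogen-oxygen bond forms, a hydrogen-hydrogen bond breaks and a carbon-oxygen double bond becomes a single bond. In the steps of one class the same bonds change and the same ones share an atom; the members have at most 9 non-hydrogen atoms.

So what do you have to make here? Two new bonds: C8-Ha forms and O1-Hb forms. And what has to give way? Hb-Ha breaks, and C8-O1 drops to a single bond. Now look at the two molecules you start from. One is a ketone, with C8 as its carbonyl carbon, double-bonded to O1. The other is the hydrogen molecule, Hb joined to Ha and nothing else. What sits at C8 beyond O1? You find a methyl group on one side. On the other side stands a carbon that bears a hydrogen, a methyl group and one more carbon, and that next carbon carries two amino groups and a hydrogen. Where are the reacting atoms at the saddle point? C8, O1, Hb and Ha form a ring of four atoms there. And what is new in the product? You now have an alcohol: C8 bears Ha, and O1 bears Hb as a hydroxyl group on C8.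

In this class two molecules meet at the saddle point; level, geometries and harmonic frequencies: B3LYP-D3(BJ)/def2-SVP, gas phase; both barriers count from the separated molecules. A barrier with zero-point energy is the electronic barrier plus the change in the energy that vibrations retain at absolute zero. +2.5 kcal/mol: that is the correction of this step, whose barrier is 69.2 kcal/mol in electronic energy and 71.7 kcal/mol with zero-point energy. Among 44 steps of this class the correction runs from +1.1 kcal/mol to +3.0 kcal/mol in four cases of five, with +1.8 kcal/mol as its median; the step told here lies inside that range. With only the electronic barrier of a further step in hand: add 1.8 kcal/mol, keep 1.2 kcal/mol as margin; at least four of five counted steps lay inside. Checked on this step itself: 71.0 kcal/mol from the rule, 71.7 kcal/mol from the calculation, a distance of 0.7 kcal/mol, inside the margin.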